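The drawn reaction, `O=C(C(F)(F)F)[C:7]1=[CH:2][CH:11]=[CH:4][CH2:8][CH2:13]1.[CH2:1]=[CH2:10]>>O=C(C(F)(F)F)[c:7]1[cH:2][cH:11][cH:4][cH:8][cH:13]1.[CH3:1][CH3:10]`, places a trifluoroacetyl group on ring carbon C7, directly beside the methylene carbon C13, and the named hydrogens H8 and H13 on the adjacent methylene carbons C8 and C13. As drawn, from left to right, this step is a transfer of two hydrogens from a dihydroarene to an alkene, drawn as one step. The dihydroarene `O=C([C:7]1=[CH:2][CH:11]=[CH:4][CH2:8][CH2:13]1)C(F)(F)F` has a six-membered carbon ring. C7 and C2 share a double bond, C11 and C4 share a second one, and a single bond joins C2 to C11, so the four carbons C7, C2, C11 and C4 form a conjugated diene. The ketone carbonyl on C7 carries a trifluoromethyl group on its other side. The remaining ring carbons, C8 and C13, are joined by a single bond, and each bears two hydrogens, one of which is transferred. C8 is also bonded to C4, and C13 to C7. The alkene `[CH2:1]=[CH2:10]` is ethene: C1 and C10 share a double bond, each carbon bears two hydrogens, and neither carries a substituent. Two bonds break, H8-C8 and C13-H13, and two form, H8-C1 and H13-C10. C1-C10 drops to a single bond. Within the ring, C8-C13, C8-C4, C13-C7 and C2-C11 gain double-bond character, while C7-C2 and C11-C4, double as drawn, give up double-bond character. The products are `O=C([c:7]1[cH:2][cH:11][cH:4][cH:8][cH:13]1)C(F)(F)F`, whose new feature is a benzene ring with the trifluoroacetyl group on C7, and `[CH3:1][CH3:10]`, ethane, in which C1 and C10 are methyl carbons, each bearing one new hydrogen. B3LYP-D3(BJ)/def2-SVP, gas phase, for energies, geometries and harmonic frequencies alike; in this class two molecules meet at the saddle point, and both barriers count from the separated molecules. The energy that vibrations keep at absolute zero, the zero-point energy, differs between starting point and saddle point: that difference is added. This reaction's barrier: 22.1 kcal/mol in electronic energy, 19.7 kcal/mol with zero-point energy; the correction is -2.4 kcal/mol. In the 33 reactions counted for this class the median correction is -3.2 kcal/mol, four in five from -3.5 kcal/mol to -2.4 kcal/mol. A margin of 0.8 kcal/mol around the electronic barrier less 3.2 kcal/mol took in at least four in five of these reactions: keep it for a further reaction. For this reaction the median correction gives 18.9 kcal/mol, the computed barrier 19.7 kcal/mol: a gap of 0.8 kcal/mol, inside the margin. B3LYP-D3(BJ)/def2-SVP puts this step's electronic barrier too low: on the same geometries ωB97M-V/def2-TZVP gives 33.3 kcal/mol.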